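The reaction `C[CH:1]=[C:7]=O.N[C:3](O)=[O:6]>>C[C@H:1]1[C:7](=O)[O:6][C@@:3]1(N)O` starts from two small molecules: methylketene, in which C1 carries a methyl group and one hydrogen and is double-bonded to C7, the central carbon of the ketene unit, whose second double bond runs to a terminal oxygen; and carbamic acid, in which C3 carries an amino group and a hydroxyl group and is double-bonded to O6. In this step, as in every member of its class, a carbon-carbon bond forms, a carbon-oxygen bond forms, a carbon-carbon double bond becomes a single bond and a carbon-oxygen double bond becomes a single bond; the members are steps that start from two molecules, all from a public data set and recomputed here. The sorting looks at the changing bonds and at which of them share an atom, at nothing beyond in the molecules; the members hold up to 10 non-hydrogen atoms. Methylketene brings its C1-C7 double bond to the step, and carbamic acid brings its C3-O6 double bond. Two bonds form between the molecules. C1-C3 forms between the methyl-bearing carbon of the ketene and the carbon that holds the amino and hydroxyl groups. C7-O6 forms between the central ketene carbon and the carbonyl oxygen of the acid. C1-C7 drops to a single bond, and C3-O6 drops to a single bond. At the saddle point the reacting atoms C1, C3, O6 and C7 make up a ring of four atoms. The product is a four-membered lactone: O6 is now the ring oxygen, C7 the lactone carbonyl carbon, C3 a ring carbon bearing the amino and hydroxyl groups, and C1 a ring carbon bearing the methyl group and one hydrogen. C1 and C3 are drawn as stereocentres. Electronic energies in the gas phase, barriers from the separated molecules; both levels on geometries from B3LYP-D3(BJ)/def2-SVP. At M06-2X/def2-TZVP this step's barrier is 32.1 kcal/mol, at ωB97M-V/def2-TZVP 31.7 kcal/mol: a move by -0.4 kcal/mol. The class's own record, 193 steps computed alike: a median move of -1.5 kcal/mol, eight of ten from -2.3 kcal/mol to -0.9 kcal/mol: this step lies over the upper end of that span. The barrier at M06-2X/def2-TZVP with the class's median added came within 0.8 kcal/mol of the barrier at ωB97M-V/def2-TZVP in eight of ten or more of these steps: allow for as much on a next step of the class. Taken as it is, this step's barrier at M06-2X/def2-TZVP misses the one at ωB97M-V/def2-TZVP by 0.4 kcal/mol; the sum with the median, 30.6 kcal/mol, is 1.1 kcal/mol off, outside the allowance; here the barrier at M06-2X/def2-TZVP taken as it is lies nearer than the sum. This step is itself among the 193 steps counted.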